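`CC(C)[C:6](C)=[C:9]=O.C[CH:2]=[O:5]>>CC(C)[C@@:6]1(C)[C:9](=O)[O:5][C@H:2]1C`

`CO[C:6](C)=[C:9]=O.C[CH:2]=[O:5]>>CO[C@:6]1(C)[C:9](=O)[O:5][C@@H:2]1C`

The two reactions drawn here belong to one class: read from left to right, each is a [2+2] cycloaddition of a ketene with a carbonyl compound to a beta-lactone.

Acetaldehyde is the carbonyl partner in the isopropyl member and in the methoxy member alike: C2 carries a methyl group and a hydrogen and is double-bonded to O5. The other partner in each is a ketene, in which C9 bears a terminal oxygen and is double-bonded to C6, and C6 carries a methyl group. Two bonds form in both reactions, C6-C2 and C9-O5. C6-C9 drops to a single bond, and C2-O5 drops to a single bond. The one group that is changed is the remaining substituent on C6. In the isopropyl member it is an isopropyl group, attached through its branched carbon; in the methoxy member it is a methoxy group, attached through its oxygen. The changed group stands directly on an atom that gains a bond, and its own atoms take no part in the bonds that form. Each product contains a four-membered ring, a beta-lactone. Its ring atoms run C6, C9, O5, C2 and back to C6. C9 keeps its exocyclic oxygen as a carbonyl group, C2 keeps its methyl group and hydrogen, and C6 holds its methyl group and the changed group.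

The numbers compared are electronic energies at B3LYP-D3(BJ)/def2-SVP; both members' barriers are counted from the separated molecules; a gap is called only where it is larger than 1.0 kcal/mol; the geometries come from the gas phase for both media.

The isopropyl member comes to a barrier of 22.3 kcal/mol in the gas phase, the methoxy member to one of 13.0 kcal/mol; the methoxy member's is the lower by 9.3 kcal/mol.

In a conductor-like polarizable continuum model of toluene one finds a barrier of 22.8 kcal/mol for the isopropyl member and of 13.0 kcal/mol for the methoxy member; the gap is 9.8 kcal/mol, and the lower barrier is the methoxy member's.

The isopropyl member's barrier moves by +0.5 kcal/mol from the gas phase to the conductor-like model of toluene, the methoxy member's by 0.0 kcal/mol: the gap (the methoxy member's barrier less the isopropyl member's) goes from -9.3 kcal/mol to -9.8 kcal/mol and so moves by 0.5 kcal/mol.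

Taking the counted pairs of the class together, 458 pairs of 356 reactions, by size, the median move is 0.5 kcal/mol for a barrier and 0.3 kcal/mol for a gap, and eight gaps of ten move by 0.7 kcal/mol or less; counted over the 335 pairs whose gap is called in the gas phase: the same order in the conductor-like model of toluene in 318, the other order in none, too close to call in 17; this pair is one of those counted.

As for a further pair of this class, the gap in the gas phase stands for the gap in the conductor-like model of toluene, give or take 0.7 kcal/mol in eight cases of ten; a single barrier moves further, though by less than twice as much: 0.5 kcal/mol in the median against 0.3 kcal/mol; none of these numbers says how accurate the continuum model is.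

This pair's gap moves by 0.5 kcal/mol, within the 0.7 kcal/mol that eight of ten keep; and the order stands: the lower barrier is the methoxy member's in the gas phase and in the conductor-like model of toluene.

How often such an estimate holds was counted on some computed cases of the class; for further cases it may hold less often.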